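Start with the bonds to be made and broken in this reaction: `CO[C@@H:6]1[CH:7]=[C:9](O[Si](C)(C)C)[C:4]1=O>>CO/[CH:6]=[CH:7]/[C:9](O[Si](C)(C)C)=[C:4]=O`. What has to go? C4-C6 breaks, and that opens the four-membered ring on the left. What has to be made? Nothing joins two atoms that were apart; the rest happens in bonds already there. C7-C6 rises to a double bond, C9-C7 drops to a single bond, and C4-C9 rises to a double bond. You end with C4 carrying two double bonds, one to C9 and one to its oxygen, while the methoxy group stays on C6 and the trimethylsilyloxy group on C9. The step drawn here, read from left to right, is an electrocyclic ring opening of a cyclobutenone to a vinylketene.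

You find the saddle point and the minima on both sides optimised at B3LYP-D3(BJ)/def2-SVP, and every other level in this case is a single point on those geometries. Three questions are open. How high is the barrier at the geometry's own level? What do the other levels give for this same saddle point? And how far does each of them stand from the geometry's own level?

Unless something else is named, an energy here is an electronic energy at B3LYP-D3(BJ)/def2-SVP in the gas phase, and a barrier is counted from the reactant at its lowest located minimum. How high, then? The step as drawn has a barrier of 27.1 kcal/mol in electronic energy above the reactant at its lowest located minimum at B3LYP-D3(BJ)/def2-SVP in the gas phase. Now take another basis set, where you meet a barrier of 27.8 kcal/mol in electronic energy above the reactant at its lowest located minimum at B3LYP/6-31G(d)//B3LYP-D3(BJ)/def2-SVP in the gas phase, and beside it a barrier of 27.0 kcal/mol in electronic energy above the reactant at its lowest located minimum at B3LYP-D3(BJ)/6-31G(d)//B3LYP-D3(BJ)/def2-SVP in the gas phase. What does the next functional give? The calculation has a barrier of 30.4 kcal/mol in electronic energy above the reactant at its lowest located minimum at PBE0-D3(BJ)/def2-SVP//B3LYP-D3(BJ)/def2-SVP in the gas phase. The closing pair shares its functional and differs in basis set: it brings a barrier of 33.0 kcal/mol in electronic energy above the reactant at its lowest located minimum at ωB97X-D/def2-SVP//B3LYP-D3(BJ)/def2-SVP in the gas phase and a barrier of 32.4 kcal/mol in electronic energy above the reactant at its lowest located minimum at ωB97X-D/6-311+G(d,p)//B3LYP-D3(BJ)/def2-SVP in the gas phase.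

Now turn to the two ends of the step, the cyclobutenone and the vinylketene `CO/C=C/C(=C=O)O[Si](C)(C)C`. Here you start from a reaction energy in electronic energy between the separate, relaxed molecules of the two sides at B3LYP-D3(BJ)/def2-SVP in the gas phase that comes to 8.9 kcal/mol. The next two entries are a reaction energy in electronic energy between the separate, relaxed molecules of the two sides at B3LYP/6-31G(d)//B3LYP-D3(BJ)/def2-SVP in the gas phase that comes to 11.1 kcal/mol and a reaction energy in electronic energy between the separate, relaxed molecules of the two sides at B3LYP-D3(BJ)/6-31G(d)//B3LYP-D3(BJ)/def2-SVP in the gas phase that comes to 10.1 kcal/mol. Then comes a reaction energy in electronic energy between the separate, relaxed molecules of the two sides at PBE0-D3(BJ)/def2-SVP//B3LYP-D3(BJ)/def2-SVP in the gas phase that comes to 13.8 kcal/mol. The closing pair has a reaction energy in electronic energy between the separate, relaxed molecules of the two sides at ωB97X-D/def2-SVP//B3LYP-D3(BJ)/def2-SVP in the gas phase that comes to 13.6 kcal/mol and a reaction energy in electronic energy between the separate, relaxed molecules of the two sides at ωB97X-D/6-311+G(d,p)//B3LYP-D3(BJ)/def2-SVP in the gas phase that comes to 12.5 kcal/mol.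

Back to the saddle point: how far does each level stand from the geometry's own? In electronic energy in the gas phase, the change from B3LYP-D3(BJ)/def2-SVP to B3LYP/6-31G(d)//B3LYP-D3(BJ)/def2-SVP moves the barrier, counted from the reactant at its lowest located minimum, by 0.7 kcal/mol, which counts as about the same. Beside that entry, in electronic energy in the gas phase, the change from B3LYP-D3(BJ)/def2-SVP to B3LYP-D3(BJ)/6-31G(d)//B3LYP-D3(BJ)/def2-SVP moves the barrier, counted from the reactant at its lowest located minimum, by 0.1 kcal/mol, which counts as about the same. For the next functional, in electronic energy in the gas phase, the change from B3LYP-D3(BJ)/def2-SVP to PBE0-D3(BJ)/def2-SVP//B3LYP-D3(BJ)/def2-SVP raises the barrier, counted from the reactant at its lowest located minimum, by 3.4 kcal/mol. In the closing pair, in electronic energy in the gas phase, the change from B3LYP-D3(BJ)/def2-SVP to ωB97X-D/def2-SVP//B3LYP-D3(BJ)/def2-SVP raises the barrier, counted from the reactant at its lowest located minimum, by 6.0 kcal/mol. And for its partner, in electronic energy in the gas phase, the change from B3LYP-D3(BJ)/def2-SVP to ωB97X-D/6-311+G(d,p)//B3LYP-D3(BJ)/def2-SVP raises the barrier, counted from the reactant at its lowest located minimum, by 5.3 kcal/mol.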